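`CC(=O)NC[C@H]1CN(c2ccc([C:6](C)=[O:4])c(C)c2)C(=O)O1.[RuH2:1]<-1<-2(<-[NH:5](CC[P]2(C)C)CC[P]1(C)C)<-[C-]#[O+]`

The organic partner here is an aryl methyl ketone: the carbonyl carbon C6, double-bonded to O4, sits on a benzene ring with a methyl group beside it and a cyclic carbamate nitrogen para to it, and the ketone is held with a ruthenium hydride complex in the step below.

`CC(=O)NC[C@H]1CN(c2ccc([C:6](C)=[O:4])c(C)c2)C(=O)O1.[RuH2:1]<-1<-2(<-[NH:5](CC[P]2(C)C)CC[P]1(C)C)<-[C-]#[O+]>>CC(=O)NC[C@H]1CN(c2ccc([C@@H:6](C)[O-:4])c(C)c2)C(=O)O1.[RuH+:1]<-1<-2(<-[C-]#[O+])<-[P](CC[NH:5]2CC[P]1(C)C)(C)C`

The two drawn molecules lie together as one complex at the start. Behind both energies and geometries stands OrbMol v2 (a neural network potential). In the starting complex Ru1 bears carbon monoxide and an amine pincer with two dimethylphosphino arms. This is a single step of the cycle, from a complex treated as already formed. Besides H1, Ru1 carries a second hydride, and H5 sits on N5 of the pincer. What happens here is the shift of a hydride from a pincer complex of ruthenium to a carbonyl group, as far as the ion pair. As drawn, C6-H1 forms, and Ru1-H1 breaks.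

The forecaster was given the drawing, the kind of step, the method and a note on the starting form, and no number. The forecaster judged Ru1 a very electron-rich donor, fed by the phosphine arms, the amine and the second hydride, with carbon monoxide withdrawing too little density to spoil H1. It reasoned that the ketone was a weaker acceptor than a simple ketone, though the para nitrogen gave only mild deactivation, its electrons being shared with the ring carbonyl, and that the ortho methyl group hindered approach to C6. It expected H5 to stay on N5 and to guide a concerted outer-sphere hydride shift through a hydrogen bond to O4, and on that ground it judged the barrier modest. It weighed the cost of separating charge in the gas phase against the comfort of a tight contact pair and expected a mildly uphill step. It reasoned that an uphill step had a somewhat late transition state, with H1 already well on its way to C6 and stretched away from Ru1.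

Bond lengths at the start and the end are left out, as too few were checked. C6-H1 is 1.63 Å in the transition structure, and at the transition state Ru1-H1 measures 1.76 Å. On C6-H1 in the transition state the forecaster said 1.62 Å, which is 0.01 Å too short, and the guess for Ru1-H1 at the transition state, 1.84 Å, ended up 0.08 Å too long. At the saddle point O4-C6 measures 1.26 Å. The angle Ru1-H1-C6 measures 142° at the saddle point. N5-H5 is 1.03 Å at the transition state, and at the saddle point O4···H5 is 1.82 Å. At the saddle point the angle N5-H5-O4 comes to 156°. At the transition state Ru1-N5 reads 2.18 Å.

OrbMol v2 aims to copy ωB97M-V/def2-TZVPD; a small network trained at this level on similar steps corrected the electronic energies. The electronic energies include no zero-point energy, while a hydrogen moves in this step. Values are gas-phase electronic energy, measured from the first minimum. The step has an activation barrier of 7.7 kcal/mol. One conformer and arrangement of the partners was followed, and a lower one is not ruled out. The step ends 3.2 kcal/mol above its start. The step ends at an ion pair, in which O4 is held by H5 on N5, and this pair faces a return barrier of 4.5 kcal/mol. At the end H1 still bridges to Ru1, a contact that is not drawn. The guess of 12.0 kcal/mol for the barrier lay 4.3 kcal/mol too high. The guess for end minus start, 6.0 kcal/mol, ended up 2.8 kcal/mol too high.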